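Groups first, straight off the drawing: `COC(=O)[C:5]1=[C:3](c2ncco2)[C@H:7]2CC[C@@H:6]1[C:8]2=[O:1]>>COC(=O)[C:5]1=[CH:6]CC[CH:7]=[C:3]1c1ncco1.[C-:8]#[O+:1]`. On the left sits a bicyclic ketone: the carbonyl carbon C8 bridges C7 and C6, and a chain of two methylene groups links those same two atoms on the other side. C7 is bonded to C3, which carries the oxazole ring; C6 is bonded to C5, which carries the methyl ester. C3 and C5 share the ring double bond. So the two bridgehead carbons have different neighbours. As drawn, from left to right, this step is a cheletropic loss of carbon monoxide from a cyclic ketone to a diene.

What has to change: C7-C8 and C6-C8 break, and C8 leaves with O1 as carbon monoxide. C7-C3 rises to a double bond, C5-C6 rises to a double bond, C8-O1 rises to a triple bond, and C3-C5 drops to a single bond. That leaves a six-membered ring with the oxazole and the ester on neighbouring carbons.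

Open questions: how far has each breaking bond stretched at the saddle point, do the different neighbours show up there, and how high is the climb?

The bicycle starts with C7-C8 measuring 1.55 Å at the reactant end of the path and C6-C8 measuring 1.55 Å. The optimised saddle point, with a single imaginary frequency of 464i cm-1, has lengths of 2.14 Å for C7-C8 and 2.09 Å for C6-C8 at the transition state. By bond order is meant the Wiberg bond order in the IAO basis, by charge the IAO charge, at B3LYP-D3(BJ)/def2-SVP. How far has each bond come? C7-C8 stands at 59% of its change in bond order at the transition state, and C6-C8 stands at 57% of its change in bond order. At the transition state, C7-C8 and C6-C8 are about equally far along.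

And the ring bonds next door? The same structure has C7-C3 with a bond order of 1.36 at the transition state, C5-C6 with a bond order of 1.35 and C3-C5 with a bond order of 1.30. What happens at the carbon that leaves? Its charge goes from 0.40 e on C8 at the reactant end of the path to 0.20 e on C8 at the transition state.

How many stages are there, and where does the saddle point lie? The path has a single stage, and the saddle point is central.

Now the energies. Unless something else is named, an energy here is a free energy (low modes after Grimme, 1 atm) at M06-2X/def2-TZVP on geometries from B3LYP-D3(BJ)/def2-SVP in the gas phase and a barrier is counted from the reactant at its lowest located minimum. How high is the climb, and how much hangs on the functional? Keeping the structures of the saddle point and of the minima on both sides as B3LYP-D3(BJ)/def2-SVP gave them, the barrier in free energy (low modes after Grimme, 1 atm) above the reactant at its lowest located minimum in the gas phase is 31.6 kcal/mol at B3LYP-D3(BJ)/def2-SVP, 28.7 kcal/mol at B3LYP-D3(BJ)/def2-TZVP, 38.5 kcal/mol at PBE0-D3(BJ)/def2-SVP, 36.1 kcal/mol at ωB97X-D/6-311+G(d,p) and 31.1 kcal/mol at M06-2X/def2-TZVP.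

Where does the step end? For `COC(=O)C1=CCCC=C1c1ncco1` plus carbon monoxide, the calculation has a reaction energy that comes to -10.5 kcal/mol between the separate, relaxed molecules of the two sides, in free energy (low modes after Grimme, 1 atm) at M06-2X/def2-TZVP//B3LYP-D3(BJ)/def2-SVP in the gas phase.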